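At what point of its path does the saddle point of the step `CC(C)/[CH:8]=[S+:3]/[O-:5].C/[CH:7]=[CH:2]/C(F)(F)F>>CC(C)[C@H:8]1[S:3][O:5][C@H:2](C(F)(F)F)[C@H:7]1C` lie, and where does that place the step among others of its class?

The ring in which the bonds change is the ring of the reacting atoms at the saddle point: five atoms, C8, S3, O5, C2 and C7, and the transition state is endo. Three of these atoms belong to the molecule `CC(C)/[CH:8]=[S+:3]/[O-:5]`, which has a double bond between C8 and S3, a positive formal charge on S3 and a negative formal charge on O5. The other two belong to the alkene `C/[CH:7]=[CH:2]/C(F)(F)F`, which has a double bond between C7 and C2. The product is `CC(C)[C@H:8]1[S:3][O:5][C@H:2](C(F)(F)F)[C@H:7]1C`, and it carries no formal charges. The step drawn here, read from left to right, is a 1,3-dipolar cycloaddition of a sulfine (a thiocarbonyl oxide) to an alkene.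

The account of the step can be read from these drawings. Two bonds form, and no bond is drawn as breaking. C8-C7 forms between the carbon of the sulfine and the alkene carbon that bears the methyl group. O5-C2 forms between the oxygen of the sulfine and the alkene carbon that bears the trifluoromethyl group. C8-S3 drops to a single bond. C7-C2 drops to a single bond. S3-O5 is drawn as a single bond on both sides of the arrow.

The groups at the reacting atoms are these. C8 bears an isopropyl group and one hydrogen, and the branching carbon of that group is attached directly to C8. C7 bears a methyl group and one hydrogen. C2 bears a trifluoromethyl group and one hydrogen, and the three fluorine atoms of that group stand on the carbon attached to C2. S3 and O5 bear no substituents of their own.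

The drawn product is a saturated ring of five atoms, with sulfur and oxygen bonded to each other. Read around the ring, the atoms run C8, S3, O5, C2, C7, and C7 is bonded to C8 to close it. The isopropyl group remains on C8, the methyl group on C7 and the trifluoromethyl group on C2. All three of these ring carbons are drawn with a defined configuration.

How far a bond has come means the share that it has made of its change in Wiberg bond order between the path's two ends; energies are electronic, at B3LYP-D3(BJ)/def2-SVP, in the gas phase, counted from the complex of the two partners. This step's barrier is 19.1 kcal/mol and its reaction energy -30.0 kcal/mol. The saddle point has C8-C7 at 2.19 Å (bond order 0.41) and O5-C2 at 2.11 Å (bond order 0.34). 38%: so far, on the mean, the two forming bonds have come at the saddle point; over 299 steps of the class, computed alike, the median is 37%, and the middle eight tenths run from 33% to 39%: this step lies at the upper edge of that span, within a point of its end. Cut in two at their median reaction energy, -30.6 kcal/mol, these steps part so: the more downhill half has its saddle points at a median of 36%, the other half at 38%: in this class the bonds have come less far at the saddle points of the more downhill steps; this step is of the less downhill half. Three classes, computed alike and ordered by their median reaction energies, each with that median and, behind it, the median of how far the bonds have come at its saddle points: a 1,3-dipolar cycloaddition of an azomethine imine to an alkyne, 57 steps: -58.7 kcal/mol, 24%; this step's class, 299 steps: -30.6 kcal/mol, 37%; a Nazarov cyclisation, 34 steps: -2.8 kcal/mol, 45%. Eight of ten or more of the steps of this step's class keep within 4 points of its median; allow for as much on a next step of the class; less far the more downhill that next step is. Endo and exo go by the alkene's methyl group here, and not by its trifluoromethyl group. A basis as small as def2-SVP describes oxidised sulfur poorly. With the geometries unchanged, a better level, ωB97M-V/def2-TZVP, gives this step a barrier of 27.0 kcal/mol and a reaction energy of -25.4 kcal/mol. At ωB97M-V/def2-TZVP the median reaction energy for this step's class would be about -27 kcal/mol in place of -30.6 kcal/mol.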